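`Br[c:2]1[cH:3][cH:8]o[cH:6]1.c1coc([C:4](c2ccco2)=[S:7])c1`

Bromine sits on C2 of the furan ring, directly beside the reacting carbon C6, while the thiocarbonyl carbon C4 carries two furyl groups: `Br[c:2]1[cH:3][cH:8]o[cH:6]1.c1coc([C:4](c2ccco2)=[S:7])c1>>Br[C:2]1=[CH:3][C@H:8]2O[C@@H:6]1[S:7][C:4]2(c1ccco1)c1ccco1`. The step drawn here, read from left to right, is a hetero-Diels-Alder reaction of a diene with a thiocarbonyl compound.

The left side holds two molecules. One is a bromofuran: C6 and C8 are the two ring carbons bonded to the ring oxygen, each bearing one hydrogen, and C3 bears a hydrogen and links C8 to the brominated C2. The other is a thiocarbonyl compound in which C4 is double-bonded to the sulfur S7. In the furan ring, the diene is the chain of C6, C2, C3 and C8, and the double bond C4-S7 is the other reacting unit. The right side holds one molecule. Two bonds form: C8-C4 joins a furan ring carbon to the thiocarbonyl carbon, and C6-S7 joins the other furan ring carbon to sulfur. C4-S7 drops to a single bond. In the former furan ring, C8-C3 and C2-C6 drop to single bonds, and C3-C2 rises to a double bond. The product is a bicycle: a six-membered ring holding one sulfur and five carbons, spanned by a one-atom oxygen bridge. C4 is now a saturated carbon bearing S7, C8 and the two furyl groups. C6 is a saturated carbon bearing S7, the bridging oxygen, C2 and a hydrogen. C8 is a saturated carbon bearing C4, the bridging oxygen, C3 and a hydrogen.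

Electronic energies in the gas phase are used throughout; the geometries come from B3LYP-D3(BJ)/def2-SVP and stay the same at both levels; a reaction energy is the difference between the separate, relaxed molecules of the two sides. This step's reaction energy is 11.2 kcal/mol at B3LYP/def2-SVP and -0.5 kcal/mol at B3LYP-D3(BJ)/def2-SVP; that is a shift of -11.7 kcal/mol; the two levels give the reaction energy opposite signs. Among the 160 steps counted for this class, the same change of level shifts the reaction energy by -11.5 kcal/mol in the median, by -14.2 kcal/mol to -7.9 kcal/mol in eight of ten; among those counted, this step lies inside that span. For a further step in this class, take 11.5 kcal/mol off the value at B3LYP/def2-SVP, and the result estimates that step's reaction energy at B3LYP-D3(BJ)/def2-SVP, give or take 3.6 kcal/mol (how far that span reaches from its median); what the margin covers is the shift's spread among the counted steps, not the error of either level. On this step: 11.2 kcal/mol less 11.5 kcal/mol gives -0.3 kcal/mol; at B3LYP-D3(BJ)/def2-SVP the calculation gives -0.5 kcal/mol, a gap of 0.2 kcal/mol, inside the margin; without the median shift the two values lie 11.7 kcal/mol apart. B3LYP-D3(BJ)/def2-SVP puts this step's reaction energy too high: on the same geometries ωB97M-V/def2-TZVP gives -9.1 kcal/mol.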